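`O=[C:4]1[O:6][CH2:1][CH:5]=[CH:3][C@H:2]1c1ccccn1>>O=[C:4]=[O:6].c1ccc(/[CH:2]=[CH:3]/[CH:5]=[CH2:1])nc1`

`O=[C:4]1[O:6][CH2:1][CH:5]=[CH:3][C@H:2]1C1CC1>>O=[C:4]=[O:6].C1CC1/[CH:2]=[CH:3]/[CH:5]=[CH2:1]`

The two reactions shown share their class: either one, taken from left to right as drawn, is a retro-hetero-Diels-Alder loss of carbon dioxide from a 3,6-dihydro-2-pyranone to a diene.

The 2-pyridyl member and the cyclopropyl member start from the same ring: on the left-hand side of each stands one molecule, a six-membered cyclic ester with one carbon-carbon double bond in the ring. Read round that ring: the carbonyl carbon C4 is bonded to the ring oxygen O6, O6 to the methylene carbon C1, C1 to C5, C5 by the double bond to C3, C3 to C2, and C2 back to C4. The right-hand side of each holds two molecules: carbon dioxide, made up of C4, O6 and the carbonyl oxygen, and an open-chain diene with the carbon chain C2, C3, C5, C1. Two ring bonds are gone: C2-C4 breaks and C1-O6 breaks. The other drawn changes lie between atoms already bonded: O6-C4 rises to a double bond, C2-C3 rises to a double bond, C5-C1 rises to a double bond, and C3-C5 drops to a single bond. The one group that is changed is the substituent on C2: the 2-pyridyl ring in one member, the cyclopropyl ring in the other. On the left-hand side it sits on C2, an atom whose bonds change, right at the C2-C4 bond that breaks. On the right-hand side it sits on the same atom, now one end of the diene, with C1 as the other end.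

Lower means more negative or less positive, and a lower member is named only where the two differ by more than 1.0 kcal/mol; gas phase and electronic energy are common to the four reaction energies; reactants and products keep the structures optimised at B3LYP-D3(BJ)/def2-SVP, at whichever level their energy is computed; right-hand side less left-hand side, taken between the separate, relaxed molecules of the two sides: that is either member's reaction energy.

For the reaction energy at B3LYP-D3(BJ)/def2-SVP the calculation returns -4.7 kcal/mol for the 2-pyridyl member and -2.4 kcal/mol for the cyclopropyl member; the 2-pyridyl member's reaction energy is the lower of the two, by 2.3 kcal/mol.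

At ωB97M-V/def2-TZVP the 2-pyridyl member shows a reaction energy of -2.9 kcal/mol, the cyclopropyl member one of -1.9 kcal/mol: a difference of 1.0 kcal/mol, too close to call.

On paper, the cyclopropyl member's reaction forwards and the 2-pyridyl member's backwards add up to an exchange, whose energy is the cyclopropyl member's reaction energy less the 2-pyridyl member's.

The 2-pyridyl member's reaction energy shifts by +1.8 kcal/mol between B3LYP-D3(BJ)/def2-SVP and ωB97M-V/def2-TZVP; the cyclopropyl member's shifts by +0.5 kcal/mol; with its sign, the difference is +2.3 kcal/mol before and +1.0 kcal/mol after the change, 1.3 kcal/mol apart.

In this class, where 387 pairs of 306 reactions are counted, a pair's difference changes by a median of 0.4 kcal/mol, against 1.3 kcal/mol for a reaction energy alone, both as sizes; in eight pairs out of ten the change is 1.2 kcal/mol or less; 285 pairs can be ranked at B3LYP-D3(BJ)/def2-SVP, and at ωB97M-V/def2-TZVP the ranking is unchanged in 254, reversed in none and lost, as too close, in 31; that count includes this pair.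

For one more pair from the class, take the difference as it stands at B3LYP-D3(BJ)/def2-SVP and use that value at ωB97M-V/def2-TZVP: eight pairs out of ten stay within 1.2 kcal/mol; the ranking is kept in 254 of 285 ranked pairs; for a single reaction energy the median shift is 1.3 kcal/mol, two times the difference's 0.4 kcal/mol or more; what is measured is the change of level, not the error of either level.

The rule, applied to this pair, misses by 1.3 kcal/mol, outside the 1.2 kcal/mol allowed; the ranking that can be given at B3LYP-D3(BJ)/def2-SVP, with the 2-pyridyl member lower, is too close to call at ωB97M-V/def2-TZVP.

How often such an estimate holds was counted on some computed cases of the class; for further cases it may hold less often.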